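The 4-(trifluoromethyl)phenyl member: `FC(F)(F)c1ccc(/[CH:1]=[CH:6]/[CH2:9][SiH3:2])cc1>>FC(F)(F)c1ccc([C@@H:1]([CH:6]=[CH2:9])[SiH3:2])cc1`

The benzyl member: `c1ccc(C/[CH:1]=[CH:6]/[CH2:9][SiH3:2])cc1>>c1ccc(C[C@@H:1]([SiH3:2])[CH:6]=[CH2:9])cc1`

The two reactions drawn here belong to one class: read from left to right, each is a 1,3-silyl shift of an allylsilane.

The one change between the two structures lies in the group on C1: the 4-(trifluoromethyl)phenyl member carries a benzene ring bonded directly to C1, and the benzyl member carries a methylene carbon that bears a phenyl ring. In the 4-(trifluoromethyl)phenyl member, the trifluoromethyl group stands on the ring carbon opposite the one bonded to C1. Apart from that group, the two reactants are drawn alike. Each is an allylsilane with a three-carbon chain: C1 and C6 share a trans double bond, and C9, a methylene carbon bonded to C6, bears the silyl group through Si2. In both reactions the Si2-C1 bond forms and the Si2-C9 bond breaks. In the same step, C6-C1 drops to a single bond and C9-C6 rises to a double bond. The new bond to silicon forms at the atom that holds the varied group, so that group sits directly on a reacting atom in both members. Each product has C1 bonded to Si2, to one hydrogen, to the varied group and to C6, while C6 and C9 make up a terminal vinyl group; C1 is drawn as a stereocentre.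

Both members' barriers are counted from the reactant at its lowest located minimum; the kind of energy and the level stay the same throughout: electronic energy, at B3LYP-D3(BJ)/def2-SVP; at 1.0 kcal/mol or less a gap counts as too close to call; each structure is the one optimised in the gas phase, and the solvent model is laid on it by a single point.

The barriers in the gas phase are 47.5 kcal/mol for the 4-(trifluoromethyl)phenyl member and 50.2 kcal/mol for the benzyl member: the two lie 2.7 kcal/mol apart, and the 4-(trifluoromethyl)phenyl member has the lower barrier.

In a conductor-like polarizable continuum model of acetonitrile the calculation gives 46.4 kcal/mol for the 4-(trifluoromethyl)phenyl member and 50.2 kcal/mol for the benzyl member: the 4-(trifluoromethyl)phenyl member has the lower one, by 3.8 kcal/mol.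

The 4-(trifluoromethyl)phenyl member's barrier moves by -1.1 kcal/mol from the gas phase to the conductor-like model of acetonitrile, the benzyl member's by 0.0 kcal/mol; taken as the benzyl member's barrier less the 4-(trifluoromethyl)phenyl member's, the gap is +2.7 kcal/mol in the gas phase and +3.8 kcal/mol in the conductor-like model of acetonitrile, a move of 1.1 kcal/mol.

With 245 pairs of 186 reactions of this class counted, a barrier's move has a median size of 1.1 kcal/mol, a gap's move one of 0.3 kcal/mol, and eight of ten gaps move by no more than 0.9 kcal/mol; counted over the 158 pairs whose gap is called in the gas phase: the same order in the conductor-like model of acetonitrile in 152, the other order in none, too close to call in 6; this pair is one of those counted.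

When a further pair of the class is taken up, the gap in the gas phase carries over to the conductor-like model of acetonitrile as it is, within 0.9 kcal/mol in eight cases of ten; the barriers themselves move at least twice as far: 1.1 kcal/mol in the median against 0.3 kcal/mol; what is counted is how the change of medium carries through a pair, not the error of the continuum model.

For this pair the gap's move is 1.1 kcal/mol: beyond the 0.9 kcal/mol of eight in ten; and the order stands: the lower barrier is the 4-(trifluoromethyl)phenyl member's in the gas phase and in the conductor-like model of acetonitrile.

How often such an estimate holds was counted on some computed cases of the class; for further cases it may hold less often.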